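`Cl/[CH:6]=[CH:4]/[CH:2]=[O:1].CO/[CH:3]=[CH:9]\C`

The question: how high is the barrier of this step at each of five levels of theory, all on one set of optimised structures, and what reaction energy comes with each?

One partner carries a chlorine on C6, which is double-bonded to C4. C4 is joined to C2, the carbon of the carbonyl group with O1. The other partner carries a methoxy group on C3 and a methyl group on C9, the two carbons of its double bond. The step as drawn is `Cl/[CH:6]=[CH:4]/[CH:2]=[O:1].CO/[CH:3]=[CH:9]\C>>CO[C@@H:3]1[O:1][CH:2]=[CH:4][C@H:6](Cl)[C@@H:9]1C`. The step drawn here, read from left to right, is a hetero-Diels-Alder reaction of a heterodiene with an alkene.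

Two bonds form: C6-C9 forms between the chlorine-bearing carbon and the methyl-bearing carbon, and O1-C3 forms between the carbonyl oxygen and the methoxy-bearing carbon. C4-C2 rises to a double bond, C6-C4 drops to a single bond, C2-O1 drops to a single bond, and C9-C3 drops to a single bond. The product has a six-membered ring of C3, O1, C2, C4, C6 and C9.

The saddle point and the minima on both sides were optimised at B3LYP-D3(BJ)/def2-SVP, and every other level here is a single point on those geometries. At the saddle point the reacting atoms form a ring of six atoms, endo with methyl as the reference group. What barrier lies over this step, and how far does each single point stand from it?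

Unless something else is named, barriers are counted from the separated molecules and given in electronic energy, in the gas phase, at B3LYP-D3(BJ)/def2-SVP. On the geometry's own level, the calculation assigns the step a barrier of 8.8 kcal/mol at B3LYP-D3(BJ)/def2-SVP in the gas phase, in electronic energy, above the separated molecules. Beside it stands a reaction energy of -36.5 kcal/mol at B3LYP-D3(BJ)/def2-SVP in the gas phase, in electronic energy, between the separate, relaxed molecules of the two sides.

A first single point keeps the basis set of the optimisation and changes the functional. What barrier comes out? This single point assigns the step a barrier of 7.1 kcal/mol at PBE0-D3(BJ)/def2-SVP//B3LYP-D3(BJ)/def2-SVP in the gas phase, in electronic energy, above the separated molecules. The reaction side of the ledger shows a reaction energy of -44.5 kcal/mol at PBE0-D3(BJ)/def2-SVP//B3LYP-D3(BJ)/def2-SVP in the gas phase, in electronic energy, between the separate, relaxed molecules of the two sides. With B3LYP-D3(BJ)/def2-SVP as the reference, PBE0-D3(BJ)/def2-SVP//B3LYP-D3(BJ)/def2-SVP gives a barrier, counted from the separated molecules, that is 1.7 kcal/mol lower, in electronic energy in the gas phase.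

The same functional now comes with the other basis set of the series. How high is the barrier there? The step has a barrier of 12.2 kcal/mol at PBE0-D3(BJ)/def2-TZVP//B3LYP-D3(BJ)/def2-SVP in the gas phase, in electronic energy, above the separated molecules. Alongside it comes a reaction energy of -37.5 kcal/mol at PBE0-D3(BJ)/def2-TZVP//B3LYP-D3(BJ)/def2-SVP in the gas phase, in electronic energy, between the separate, relaxed molecules of the two sides. With B3LYP-D3(BJ)/def2-SVP as the reference, PBE0-D3(BJ)/def2-TZVP//B3LYP-D3(BJ)/def2-SVP gives a barrier, counted from the separated molecules, that is 3.4 kcal/mol higher, in electronic energy in the gas phase.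

A third functional comes next, on the basis set of the optimisation. Here the calculation finds a barrier of 12.6 kcal/mol at ωB97X-D/def2-SVP//B3LYP-D3(BJ)/def2-SVP in the gas phase, in electronic energy, above the separated molecules. With it goes a reaction energy of -41.4 kcal/mol at ωB97X-D/def2-SVP//B3LYP-D3(BJ)/def2-SVP in the gas phase, in electronic energy, between the separate, relaxed molecules of the two sides. With B3LYP-D3(BJ)/def2-SVP as the reference, ωB97X-D/def2-SVP//B3LYP-D3(BJ)/def2-SVP gives a barrier, counted from the separated molecules, that is 3.8 kcal/mol higher, in electronic energy in the gas phase.

What remains is a fourth functional, with the basis set of the second single point. The step then has a barrier of 16.4 kcal/mol at M06-2X/def2-TZVP//B3LYP-D3(BJ)/def2-SVP in the gas phase, in electronic energy, above the separated molecules. The two sides of the reaction are separated by a reaction energy of -36.7 kcal/mol at M06-2X/def2-TZVP//B3LYP-D3(BJ)/def2-SVP in the gas phase, in electronic energy, between the separate, relaxed molecules of the two sides. With B3LYP-D3(BJ)/def2-SVP as the reference, M06-2X/def2-TZVP//B3LYP-D3(BJ)/def2-SVP gives a barrier, counted from the separated molecules, that is 7.6 kcal/mol higher, in electronic energy in the gas phase.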